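In `C[c:9]1[n:1][n:8][cH:11][n:3][n:2]1.CO[C:4]#[C:5]C>>CO[C:4]1=[C:5](C)[C@:9]2(C)[N:1]=[N:8][C@H:11]1[N:3]=[N:2]2` you have two bonds to make, C9-C5 and C11-C4, and none to break outright. The step drawn here, read from left to right, is a Diels-Alder reaction of an azine with an alkyne. What stands on the left? One molecule is a six-membered ring of four nitrogens and two carbons, C9 and C11, with the nitrogens in two adjacent pairs, N1 with N8 and N2 with N3. The other is the alkyne, and C4 and C5 are its triple-bonded carbons. What sits at the four carbons that take a new bond? C9 carries a methyl group and C11 a hydrogen, while C4 carries a methoxy group and C5 a methyl group. You can see that C9-C5 joins the two methyl-bearing carbons, and C11-C4 joins the hydrogen-bearing carbon to the methoxy-bearing one. And the right side? It is one molecule, a bicycle with C9 and C11 as its bridgeheads, linked by three bridges of two atoms each: C5-C4, N1-N8 and N2-N3. C5-C4 drops to a double bond. N1-N8 and N2-N3 rise to double bonds. C9-N1, C9-N2, N8-C11 and N3-C11 drop to single bonds. For both reaction energies the reactant side's energy is taken off the product side's: a difference between the separate, relaxed molecules of the two sides; geometries, harmonic frequencies and energies are all computed at B3LYP-D3(BJ)/def2-SVP in the gas phase; the class is one in which two molecules become one; for the free energies every species is an ideal gas at 1 atm and 298.15 K; the entropy term is minus the temperature times the change of entropy, product side less reactant side, a plus sign for entropy lost. The electronic reaction energy of this step, -43.2 kcal/mol, becomes -23.2 kcal/mol in free energy: the correction amounts to +20.0 kcal/mol. The entropy term alone comes to +18.2 kcal/mol: the product is one molecule where two moved and turned freely, and that motion is now vibration; zero-point energy and thermal enthalpy make up the other +1.8 kcal/mol of the correction. Class aside, over 30,148 computed steps in which two molecules become one, none larger than 28 non-hydrogen atoms, the median correction is +18.1 kcal/mol, four in five from +16.0 kcal/mol to +19.8 kcal/mol; so the rule by the count of molecules reads, for a step of no known class: its electronic reaction energy plus 18.1 kcal/mol, with 2.1 kcal/mol as the margin. That margin comes from the classes counted, most of them cycloadditions, and does not hold for every class: many steps that join two molecules add only about 15 kcal/mol. The 182 steps counted for this class have their median correction at +17.7 kcal/mol, and four in five of the corrections lie between +15.7 kcal/mol and +19.3 kcal/mol; this step lies over that range. On a further step of the class the estimate of the reaction energy in free energy is its electronic reaction energy plus 17.7 kcal/mol, with a margin of 2.0 kcal/mol, which is that range's greatest distance from the median and holds at least four in five of the counted corrections; the margins told here describe the correction's spread, not the reaction energy's accuracy. The rule by the count of molecules, worked on this step, gives -25.1 kcal/mol where the calculation has -23.2 kcal/mol: 1.9 kcal/mol apart, inside that rule's margin of 2.1 kcal/mol. With the class's median instead, -43.2 kcal/mol plus 17.7 kcal/mol makes -25.5 kcal/mol, 2.3 kcal/mol away from the computed -23.2 kcal/mol, outside the class's margin of 2.0 kcal/mol; of the two the rule by the count of molecules lands nearer.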